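`[H]/[N:7]=[NH+:9]/[CH2-:1].O[CH:5]=[CH2:4]`

Two bonds have to be made: C1-C4 forms and C5-N7 forms. Nothing is marked as breaking. That is my starting inventory, and I hold on to it.

Now the structures. One partner is `[H]/[N:7]=[NH+:9]/[CH2-:1]`. It is a chain of three heavy atoms, C1, N9, N7. C1 is a methylene end with a formal negative charge. N9 in the middle carries the formal positive charge. N7 at the other end bears one hydrogen. The other partner is `O[CH:5]=[CH2:4]`. C4 is its methylene end, and C5 carries the hydroxyl group.

I pair the ends. C1 goes to C4. N7 goes to C5, the carbon with the hydroxyl group. The product is `O[CH:5]1[NH:7][NH:9][CH2:1][CH2:4]1`, a saturated ring of five atoms, with the hydroxyl carbon next to a nitrogen.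

What about the bonds inside each partner? C5-C4 drops to a single bond. N7-N9 drops to a single bond as well. I note them and move on. The two new bonds are what I want to watch.

At the transition state the reacting atoms form a ring of five atoms: C1, C4, C5, N7, N9. I commit to that shape.

My questions are these. Where on the path does the transition state lie? How high is it? Which distances do the two new bonds have there? Do the bonds change in one go or in separate phases? And where do the atoms stand near the product end?

I need conventions before any number. On energies, what follows is electronic energy at B3LYP-D3(BJ)/def2-SVP in the gas phase wherever nothing else is named, with each barrier counted from the complex of the two partners. On bonding, the bond orders are of Wiberg's kind, in the IAO basis.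

I start with the shape of the whole route: along the path the bonds change in one stage. Good. I do not have to look for an intermediate.

Next I go to the top of the profile and look at the two gaps, carbon to carbon and carbon to nitrogen. The calculation finds that at 44% of the stretch of the path in which the bonds change the electronic energy at B3LYP-D3(BJ)/def2-SVP in the gas phase is 14.5 kcal/mol above the complex of the two partners, with C1-C4 at 2.32 Å (bond order 0.34), C5-N7 at 2.24 Å (0.32).

That point is the saddle point itself: the transition state comes at 44% of the stretch of the path in which the bonds change. As for its character, judged by how far the bond changes have come, the transition state is early.

Which of the two new bonds has come further there? In the computed structure, at the transition state, C1-C4 and C5-N7 are about equally far along.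

The height is now fixed. The climb comes out as a 14.5 kcal/mol barrier in electronic energy above the complex of the two partners at B3LYP-D3(BJ)/def2-SVP in the gas phase. A second treatment on the same geometry yields a 14.8 kcal/mol barrier in electronic energy above the complex of the two partners at ωB97M-V/def2-TZVP//B3LYP-D3(BJ)/def2-SVP in the gas phase.

One question is left. I move to the product end and look again at the same two distances, and at the energy. Close to the finished ring, at 97% of the stretch of the path in which the bonds change the electronic energy at B3LYP-D3(BJ)/def2-SVP in the gas phase is 32.0 kcal/mol below the complex of the two partners, with C1-C4 at 1.66 Å (bond order 0.95), C5-N7 at 1.61 Å (0.92).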